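What could the forecaster see? You should ask that of any forecast, so let us start there. It had the structures, the bonds that change, the level, the medium and the question. It had no number from the calculation, neither an energy nor a distance. So put yourself in its seat and read the step as it is drawn:

`CO[C:5](=[CH2:7])/[CH:9]=[CH:4]/CCC/[CH:1]=[CH:3]/C(F)(F)F>>CO[C:5]1=[CH:9][C@@H:4]2CCC[C@@H:1]2[C@@H:3](C(F)(F)F)[CH2:7]1`

The step drawn here, read from left to right, is an intramolecular Diels-Alder reaction.

Now walk along the reactant with me. C7, C5, C9 and C4 make up the diene, with double bonds drawn at C7-C5 and C9-C4, and C5 carries the methoxy group. The dienophile is the double bond between C1 and C3, and C3 carries the trifluoromethyl group. Three methylene groups tie C4 to C1. Which bonds must form? Two of them: C7-C3 and C4-C1. C5-C9 rises to a double bond, while C7-C5, C9-C4 and C3-C1 each drop to a single bond. The product has a five-membered ring fused to a six-membered ring, and the methoxy group sits on the double bond of the six-membered ring.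

What would you make of the height of the barrier from that drawing alone? The forecaster reasoned that a methoxy group on the diene and a trifluoromethyl group on the dienophile should lower it. It reasoned that the tether would force a mismatch, with C7 as the nucleophilic end having to bond to C3 and not to the electrophilic C1. That mismatch should weaken the electronic acceleration, and the trifluoromethyl group beside the forming C7-C3 bond should weaken it further. Folding the chain out of the extended reactant minimum should add a cost of its own. The forecaster concluded that these effects would settle on one committed figure for the barrier.

And the geometry of the saddle point? The forecaster reasoned that the short tether would hold C4 and C1 close, which would make C4-C1 the shorter forming bond. It expected C7-C3 to lag, burdened by the trifluoromethyl group and by the mismatch. The forecaster judged that the transition state would be central, and it reasoned that the long forming bonds and the unfinished change in the diene would place it there.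

Now put the drawing down and open the calculation. The level is ωB97M-V/def2-TZVP//B3LYP-D3(BJ)/def2-SVP in the gas phase and the energies are given in electronic energy, unless something else is named; a barrier is counted from the reactant at its lowest located minimum. What separates the two ends of the path? Between them stands a reaction energy in electronic energy between the separate, relaxed molecules of the two sides at ωB97M-V/def2-TZVP//B3LYP-D3(BJ)/def2-SVP in the gas phase that comes to -39.0 kcal/mol. And how high is the climb? Here the calculation arrives at a barrier in electronic energy above the reactant at its lowest located minimum at ωB97M-V/def2-TZVP//B3LYP-D3(BJ)/def2-SVP in the gas phase that comes to 29.3 kcal/mol. The blind forecast of 22.0 kcal/mol for the barrier in electronic energy above the reactant at its lowest located minimum at ωB97M-V/def2-TZVP//B3LYP-D3(BJ)/def2-SVP in the gas phase came out 7.3 kcal/mol too low.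

Let us move to the distances, and take the bond to the trifluoromethyl carbon. The optimised structure has C7-C3 at 2.20 Å at the transition state, to set beside C7-C3 at 1.54 Å at the product end of the path. The blind forecast of 2.42 Å for C7-C3 at the transition state came out 0.22 Å too long. What about the bond that closes onto the tether? Here you find C4-C1 at 2.26 Å, to read against C4-C1 at 1.56 Å at the product end of the path. The blind forecast of 2.20 Å for C4-C1 at the transition state came out 0.06 Å too short, which counts as a hit. Put the two side by side: C4-C1 at the transition state, 2.26 Å, is longer than C7-C3, 2.20 Å. The blind forecast that C4-C1 would be the shorter forming bond does not hold.

Distances alone leave you short of the electrons, so we turn to bonding. By bond order is meant the Wiberg bond order in the IAO basis, by charge the IAO charge, at B3LYP-D3(BJ)/def2-SVP. How far have the bonds come? The saddle point has a C7-C3 bond order of 0.39 at the transition state and a C4-C1 bond order of 0.34. Within the old diene you can read a C5-C9 bond order of 1.32, a C7-C5 bond order of 1.40 and a C9-C4 bond order of 1.50. The old dienophile bond comes with a C3-C1 bond order of 1.46. What do the carbons carry? For C7 the path has -0.40 e on C7 at the reactant end of the path and -0.32 e on C7 at the transition state. For C1 it has -0.08 e on C1 at the reactant end of the path and -0.14 e on C1 at the transition state.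

Now take the progress of each forming bond in turn. C7-C3 stands at 40% of its change in bond order, and C4-C1 stands at 35% of its change in bond order. C7-C3 and C4-C1 are about equally far along at the transition state, with a synchronicity of 0.94 at the transition state. Over the whole path, along the path the bonds change in one stage. On average the two forming bonds stand at 37% of their change in bond order at the transition state. The blind forecast that the transition state would be central does not hold: the transition state is early.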